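`CC(C)/[CH:2]=[S+:5]/[O-:4].C[C:9](c1ccco1)=[CH2:6]>>CC(C)[C@H:2]1[S:5][O:4][CH2:6][C@@:9]1(C)c1ccco1`

`CC(C)/[CH:2]=[S+:5]/[O-:4].CC[C:9](C)=[CH2:6]>>CC[C@:9]1(C)[C@H:2](C(C)C)[S:5][O:4][CH2:6]1`

One class holds both reactions shown: taken from left to right as drawn, either one is a 1,3-dipolar cycloaddition of a sulfine (a thiocarbonyl oxide) to an alkene.

The single change between the two reactions is one group on C9: the 2-furyl member carries a 2-furyl ring there, the ethyl member an ethyl group. On the left-hand side of each reaction stand two separate molecules. One is the sulfine, the same in both members, with an isopropyl group on C2, a double bond C2-S5, and O4 on S5; S5 is drawn with a formal positive charge and O4 with a formal negative one. The other is an alkene, whose double bond joins C9 to the methylene end C6. On the right-hand side stands one molecule, a ring of five atoms in the sequence C2, S5, O4, C6, C9, with C9 bonded to C2 and no formal charges. Two bonds are new there: C2-C9 forms, and O4-C6 forms. Two double bonds are gone: C2-S5 drops to a single bond, and C9-C6 drops to a single bond. On the left-hand side the changed group sits directly on C9, an alkene carbon. On the right-hand side it sits on that same atom, now a ring carbon bonded to C2 and C6.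

Gas phase and electronic energy are common to the four reaction energies; structures are not part of the comparison: reactants and products are those optimised at B3LYP-D3(BJ)/def2-SVP for both levels; right-hand side less left-hand side, taken between the separate, relaxed molecules of the two sides: that is either member's reaction energy; reaction energies are ranked with their signs, the more negative being the lower, and not ranked at 1.0 kcal/mol or less apart.

The 2-furyl member has a reaction energy of -25.3 kcal/mol at B3LYP/def2-SVP, the ethyl member one of -28.3 kcal/mol; the two differ by 3.0 kcal/mol, with the ethyl member the lower.

For the reaction energy at B3LYP-D3(BJ)/def2-SVP the calculation returns -37.4 kcal/mol for the 2-furyl member and -39.6 kcal/mol for the ethyl member, so that the ethyl member lies 2.2 kcal/mol lower.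

The difference, the ethyl member's reaction energy less the 2-furyl member's, is itself a reaction energy: that of a formal exchange, the ethyl member's reaction run forwards and the 2-furyl member's run backwards.

From B3LYP/def2-SVP to B3LYP-D3(BJ)/def2-SVP, -12.1 kcal/mol is the shift of the 2-furyl member's reaction energy and -11.3 kcal/mol that of the ethyl member's; the difference reads -3.0 kcal/mol at B3LYP/def2-SVP and -2.2 kcal/mol at B3LYP-D3(BJ)/def2-SVP and so changes by 0.8 kcal/mol.

The count for this class covers 480 pairs built from 376 reactions: by size, reaction energies shift by 9.4 kcal/mol in the median and differences change by 0.5 kcal/mol; eight in ten differences change by no more than 1.2 kcal/mol; of 372 pairs with a lower member at B3LYP/def2-SVP, that member is still the lower at B3LYP-D3(BJ)/def2-SVP in 347, the other one in none, and the call is too close in 25; this pair was itself counted.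

Looking ahead to the next pair of this class, take the difference as it stands at B3LYP/def2-SVP and use that value at B3LYP-D3(BJ)/def2-SVP: eight pairs out of ten stay within 1.2 kcal/mol; the lower member stays the lower in 347 of 372 pairs that can be ranked; one reaction energy alone shifts by 9.4 kcal/mol in the median, at least double the 0.5 kcal/mol of a difference; whether either level is right in itself, these counts do not say.

Held against that rule, this pair's difference changes by 0.8 kcal/mol, within the rule's 1.2 kcal/mol; and the ethyl member keeps the lower reaction energy from B3LYP/def2-SVP to B3LYP-D3(BJ)/def2-SVP.

How often such an estimate holds was counted on some computed cases of the class; for further cases it may hold less often.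

A basis as small as def2-SVP describes oxidised sulfur poorly. The reaction energies are better taken from ωB97M-V/def2-TZVP, which on the same geometries gives -29.9 kcal/mol for the 2-furyl member and -31.3 kcal/mol for the ethyl member.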